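The forecaster saw the structures, the bonds that change, the level and the medium, and it saw no number of the calculation. The step as drawn is `c1cccc2cccc(c12)C[N:9](Cn1nc(oc1=O)-c1ccncc1)C.[CH3:3][Cl:2]>>c1(n(nc(-c2ccncc2)o1)C[N+:9]([CH3:3])(Cc1cccc2ccccc21)C)=O.[Cl-:2]`. The step is a displacement of halide from an alkyl halide by a tertiary amine. In the drawn reactants N9 carries three carbon substituents, and C3 carries three hydrogens and Cl2. In the drawn products N9 carries four carbon substituents and a positive formal charge, and Cl2 is a chloride anion. N9-C3 forms and C3-Cl2 breaks.

The forecaster reasoned that no surroundings would stabilise the separating charges. It expected this cost to be offset only by attraction within the ion pair and by the polarizability of the large substrate. The forecaster thought that alkyl groups on a tertiary amine would ordinarily help by stabilising the developing positive charge. The forecaster argued that the electron-poor ring with its pyridyl group would reduce the basicity of N9 through induction. The naphthylmethyl group was thought to be slightly withdrawing. N9 should therefore be a poorer nucleophile than a simple trialkylamine. The forecaster expected weak contacts between the departing chloride and the methylene hydrogens next to N9 to recover part of the cost. The forecaster judged that these effects would leave the barrier somewhat above that of a simple trialkylamine. The forecaster reasoned that separating the charges would demand a stretched C3-Cl2 bond at the saddle point. It pictured N9-C3 as substantially formed there. It expected the weakened nucleophile to keep that bond slightly long, but that reasoning is mistaken, since by the Hammond postulate a weaker nucleophile tends to give a later saddle point with a shorter forming bond.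

OrbMol v2 (a neural network potential) yielded both energies and geometries. The measure is gas-phase electronic energy, from the two partners' complex, where nothing else is named. The calculation yields a 38.5 kcal/mol barrier. The blind forecast of 26.0 kcal/mol for the barrier lay 12.5 kcal/mol too low. The barrier belongs to a single initial conformer.

The saddle point has N9-C3-Cl2 at 178° at the saddle. The charges and the Wiberg bond orders come from GFN2-xTB. The two changing bonds carry a bond order of 0.42 for N9-C3 in the transition structure and a bond order of 0.50 for C3-Cl2. For the breaking bond, the reactant side has C3-Cl2 measuring 1.79 Å in the path's first minimum, and the saddle point has C3-Cl2 measuring 2.35 Å in the transition state. The forecast of 2.40 Å for C3-Cl2 lay 0.05 Å too long. For the forming bond, the product side shows an N9-C3 distance of 1.50 Å in the path's last minimum, and the saddle point shows N9-C3 at 1.91 Å at the transition state. The guess of 1.98 Å for N9-C3 was 0.07 Å too long. The potential was trained to match ωB97M-V in def2-TZVPD.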